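Student: For this reaction, `c1(C(=O)/[CH:3]=[CH:8]/c2[nH]ccn2)ccccc1.[CH:7]1C[CH:2]=[CH:1][CH:5]=1>>c1c(C([C@H:3]2[C@@H:2]3[CH:1]=[CH:5][C@@H:7](C3)[C@@H:8]2c2ncc[nH]2)=O)cccc1`, what is the barrier, and how long are the forming bonds at the transition state?

Tutor: The forecaster pictured a single step in which the cyclopentadiene would act as the diene and the alkene of the substrate as its partner. The forecaster saw the drawings, the changing bonds, the method and what was asked, and no number.

Let us read the drawing together. In the substrate, the alkene C3-C8 joins a benzoyl group at C3 to an imidazole ring at C8. The cyclopentadiene is a five-membered ring, and its methylene carbon becomes the one-carbon bridge over a six-membered ring in the product. Between the two sides of the drawing, C8-C7 and C3-C2 form, C3-C8, C7-C5 and C1-C2 drop to single bonds, and C5-C1 rises to a double bond.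

Read left to right, the step is a Diels-Alder reaction.

The forecaster reasoned that the benzoyl group on C3 would be the main activator and would lower the acceptor orbital of the alkene. It argued that C8 would be the more electrophilic end, so the bond from C8 to C7 should run ahead of the bond from C3 to C2. The forecaster judged that the imidazole ring on C8 would partly offset that activation and add some cost at C8. It expected a moderate gap between the forming lengths, with C8-C7 the shorter and C3-C2 the longer. The forecaster expected a barrier below that of an unactivated alkene and above that of a simple terminal enone.

Now to the calculation. The structures and energies were computed with a neural network potential, OrbMol v2. The potential approximates ωB97M-V/def2-TZVPD. Energies and geometries both include a correction from a small network taught on similar steps at the potential's target DFT level. The scale is gas-phase electronic energy, from the separated molecules. The step as a whole comes with a reaction energy of -28.2 kcal/mol between the isolated, relaxed molecules of the two sides. Turning to your question, the computation gives an activation barrier of 11.1 kcal/mol. The blind forecast of 13.0 kcal/mol for the barrier turned out 1.9 kcal/mol too high. The barrier is that of a single starting conformer.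

Next comes the structure of the saddle point. The charges and the Wiberg bond orders come from GFN2-xTB. The alkene of the substrate shows a C3-C8 bond order of 1.41 in the transition structure. The ring of the cyclopentadiene contributes a C7-C5 bond order of 1.44, a C5-C1 bond order of 1.41 and a C1-C2 bond order of 1.47. The new bonds stand at a C8-C7 bond order of 0.33 and a C3-C2 bond order of 0.29.

For comparison, the optimised product structure has C8-C7 at 1.57 Å at the end of the path and C3-C2 at 1.57 Å at the path's product end.

Now the lengths you asked about. The transition state has C8-C7 measuring 2.17 Å. The guess of 2.13 Å for C8-C7 proved 0.04 Å too short. For the other new bond, the same structure has C3-C2 measuring 2.24 Å in the transition state. The guess of 2.37 Å for C3-C2 was 0.13 Å too long. The carbonyl group on the alkene lies away from the diene (exo), and the other approach is not told here.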